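Question: for the rearrangement of `N[C:5](=[O:9])C[O:4][CH2:7]O` into `N[C@@]1(OCO)CO1`, how high is the barrier, and how does the number move when the same stationary points are evaluated at other levels of theory?

Answer. Two bonds have to be made and one broken. C5-O4 forms, and this closes a three-membered ring of C5, the neighbouring methylene carbon and O4 in the product. C7-O9 forms, which hands the hydroxymethyl carbon C7 over to the former carbonyl oxygen. C7-O4 breaks, releasing C7 from the ether oxygen. The drawn structures also show that C5-O9 drops to a single bond. With labels, the step reads `N[C:5](C[O:4][CH2:7]O)=[O:9]>>N[C@@:5]1([O:9][CH2:7]O)C[O:4]1`. The amino group stays on C5 throughout, and the hydroxyl group stays on C7.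

At the saddle point the reacting atoms C5, O4, C7 and O9 form a ring of four atoms. The saddle point and the minima on both sides were optimised at B3LYP-D3(BJ)/def2-SVP; every other level is a single point on those structures.

What does this exchange of oxygen partners at C7 cost, and where does the product lie against the reactant? A convention comes before any energy: unless something else is named, an energy here is an electronic energy at B3LYP-D3(BJ)/def2-SVP in the gas phase, and a barrier is counted from the minimum at the reactant end of the path. At the level of the optimisation, the calculation gives a barrier of 69.3 kcal/mol in electronic energy above the minimum at the reactant end of the path at B3LYP-D3(BJ)/def2-SVP in the gas phase. For the step as a whole it gives a reaction energy of 36.6 kcal/mol in electronic energy between the minima at the two ends of the path at B3LYP-D3(BJ)/def2-SVP in the gas phase.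

What does the dispersion term contribute? With that term left out, the calculation gives a barrier of 69.3 kcal/mol in electronic energy above the minimum at the reactant end of the path at B3LYP/def2-SVP//B3LYP-D3(BJ)/def2-SVP in the gas phase. As for the term itself, at B3LYP-D3(BJ)/def2-SVP, in electronic energy, the D3(BJ) dispersion term moves the barrier, counted from the minimum at the reactant end of the path, by 0.0 kcal/mol, which counts as about the same. The companion quantity is a reaction energy of 36.4 kcal/mol in electronic energy between the minima at the two ends of the path at B3LYP/def2-SVP//B3LYP-D3(BJ)/def2-SVP in the gas phase.

What does the next functional, with its own basis set, give? The calculation yields a barrier of 73.9 kcal/mol in electronic energy above the minimum at the reactant end of the path at M06-2X/def2-TZVP//B3LYP-D3(BJ)/def2-SVP in the gas phase. Set against the starting number, going from B3LYP-D3(BJ)/def2-SVP to M06-2X/def2-TZVP//B3LYP-D3(BJ)/def2-SVP, in electronic energy in the gas phase, raises the barrier, counted from the minimum at the reactant end of the path, by 4.6 kcal/mol. Between the two ends it finds a reaction energy of 30.8 kcal/mol in electronic energy between the minima at the two ends of the path at M06-2X/def2-TZVP//B3LYP-D3(BJ)/def2-SVP in the gas phase.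

And the remaining functional? Here the calculation gives a barrier of 70.8 kcal/mol in electronic energy above the minimum at the reactant end of the path at ωB97M-V/def2-TZVP//B3LYP-D3(BJ)/def2-SVP in the gas phase, along with a reaction energy of 32.4 kcal/mol in electronic energy between the minima at the two ends of the path at ωB97M-V/def2-TZVP//B3LYP-D3(BJ)/def2-SVP in the gas phase. In terms of the shift, going from B3LYP-D3(BJ)/def2-SVP to ωB97M-V/def2-TZVP//B3LYP-D3(BJ)/def2-SVP, in electronic energy in the gas phase, raises the barrier, counted from the minimum at the reactant end of the path, by 1.5 kcal/mol.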